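Which bonds have to change in `c1(-c2ccc(cc2)Cc2c(nc(C)n3c2nc(n3)[O-:1])C2CC2)c(-c2n[nH]nn2)cccc1.C[CH2:9][Br:8]>>c12c(Cc3ccc(cc3)-c3ccccc3-c3nn[nH]n3)c(nc(C)n1nc([O:1][CH2:9]C)n2)C1CC1.[Br-:8]`? O1-C9 forms and C9-Br8 breaks. In kind, the step is a halide displacement at carbon by an aryloxide. On the left, O1 is the negatively charged oxygen on the fused ring system of the substrate, and C9 is the methylene carbon of the bromoethane, bonded to Br8 and to a methyl group. On the right, O1 carries the ethyl group and Br8 stands alone as bromide. Nothing in these drawings tells how high the saddle point between the two sides lies, and the question comes in several forms. Which kind of energy is meant? And from which zero is the barrier counted? Any number needs its convention named beside it: barriers count from the separated molecules, in gas-phase electronic energy, where nothing else is named. The source of both energies and geometries is OrbMol v2 (a neural network potential).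

What does the bare electronic energy say? The calculation gives a 10.1 kcal/mol barrier above the isolated molecules, in electronic energy. A bare electronic energy holds no vibrations. What happens to the figure once they are counted? The treatment of low modes after Grimme gives each vibration an entropy between that of a harmonic oscillator and that of a free rotor, the closer to the rotor the softer the vibration, while zero-point energy and enthalpy stay harmonic. Free energy (298 K and 1 atm, Grimme's treatment of low modes) in place of electronic energy raises the barrier measured from the separated molecules by 14.1 kcal/mol. The value that results is a 24.2 kcal/mol barrier above the separate molecules, in free energy. The path began from a single initial conformer.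

The kind of energy is one choice, and the zero is another. What does the barrier come to when the substrate and the bromoethane are taken as one bound pair? The same saddle point now shows a 20.6 kcal/mol barrier above the complex of the two partners, in electronic energy. The electronic barrier is 10.5 kcal/mol higher from the complex of the two partners than from the separated molecules. Beside it stands a 22.0 kcal/mol barrier above the complex of both partners, in free energy. The potential was trained to match ωB97M-V/def2-TZVPD.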